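`C[CH:7]([N:4]1C[CH2:6]1)[CH3:1]`

What sits at the reacting atoms? The ring nitrogen N4 carries an isopropyl group through its methine carbon C7, and C7 bears one hydrogen and two methyl groups, one of which has the carbon C1. The reactant holds a three-membered ring of one nitrogen and two methylene carbons. C6 is one of these methylene carbons and bears two hydrogens, one of them H6. The whole step, with its labels, is `C[CH:7]([N:4]1C[CH2:6]1)[CH3:1]>>C[CH-:7][N+:4]1=[CH:6]C1.[CH4:1]`. The steps of its class are taken from two public data sets and computed anew: those in which the same pattern of bonds between the same elements forms, breaks and changes in order.

Which bonds break, and which one forms? Two bonds break: C7-C1 and C6-H6. One bond forms: C1-H6. In the reactant, C6 and C1 are linked through N4 and C7, and H6 passes from the ring carbon to the methyl carbon in the same step. The second ring methylene carbon and the second methyl group on C7 carry no label, and they take part in no bond change.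

What becomes of C7-N4 in the drawing? It stands as a single bond on both sides of the arrow.

What leaves, and what is new in the product that stays? Methane leaves, made of C1, its three hydrogens and H6. The other product has a double bond in the ring between N4 and C6, and C6 now bears one hydrogen. N4 bears a formal positive charge. C7 bears a formal negative charge, with one hydrogen and one methyl group beside its bond to N4.

Gas phase, electronic energies, barriers from the minimum at the reactant end of the path; the geometries come from B3LYP-D3(BJ)/def2-SVP. From B3LYP/def2-SVP to B3LYP-D3(BJ)/def2-SVP this step's barrier goes from 83.8 kcal/mol to 83.7 kcal/mol: by -0.1 kcal/mol. Eight of ten of the 79 steps of its class computed alike show a move between -0.6 kcal/mol and +0.7 kcal/mol, with a median of -0.2 kcal/mol: this step lies inside that span. A small median move, -0.2 kcal/mol: what counts on a next step of this class computed alike is the allowance, 0.9 kcal/mol around the barrier at B3LYP/def2-SVP with the median added: it held in eight of ten or more of these steps. For this step the sum is 83.6 kcal/mol and the barrier at B3LYP-D3(BJ)/def2-SVP 83.7 kcal/mol: 0.1 kcal/mol apart, within the allowance; without the median added the miss is 0.1 kcal/mol; this step is one of the 79 steps counted. With the geometries unchanged, a better level, ωB97M-V/def2-TZVP, gives this step a barrier of 91.9 kcal/mol.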